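`C=[C:5]1C[C:7]1(N)[C:9](N)=[O:3].[H][H]`

Student: How high is the barrier when dihydrogen opens this methylenecyclopropane amide, and how does the number depend on the level named with it?

Tutor: Begin with the ring of reacting atoms at the saddle point. It has six members: Ha, Hb, C5, C7, C9 and O3. Here is the whole step: `C=[C:5]1C[C:7]1(N)[C:9](N)=[O:3].[H][H]>>C=[CH:5]C/[C:7](N)=[C:9](/N)[OH:3]`. In `C=[C:5]1C[C:7]1(N)[C:9](N)=[O:3]` C5 and C7 are neighbours in a three-membered carbon ring; C5 carries the methylene group outside that ring, and C7 carries an amino group and the amide carbon C9, whose oxygen is O3. The other reactant is `[H][H]`. Go round the six atoms. Ha-Hb breaks. C5-Hb forms, and O3-Ha forms. C7-C5 breaks, so the small carbon ring opens. C9-O3 drops to a single bond, and C9-C7 rises to a double bond. What remains is the open chain `C=[CH:5]C/[C:7](N)=[C:9](/N)[OH:3]`, with a hydroxyl group on C9 and a new hydrogen on C5.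

The saddle point and the minima on both sides were optimised at B3LYP-D3(BJ)/def2-SVP; every other level is a single point on those geometries. Two questions are open. What barrier does each level give for this step? And how large is each shift against the geometry's own level?

A convention comes before any energy: the level is B3LYP-D3(BJ)/def2-SVP in the gas phase and the energies are given in electronic energy, unless something else is named; a barrier is counted from the separated molecules. For the climb to this saddle point, the barrier in electronic energy above the separated molecules in the gas phase, always with the saddle point and the minima on both sides as optimised at B3LYP-D3(BJ)/def2-SVP, comes to 43.2 kcal/mol at B3LYP-D3(BJ)/def2-SVP, 45.6 kcal/mol at B3LYP/def2-SVP and 50.5 kcal/mol at M06-2X/def2-TZVP.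

Now the shifts. On the part of the dispersion correction, at B3LYP-D3(BJ)/def2-SVP, in electronic energy, the D3(BJ) dispersion term lowers the barrier, counted from the separated molecules, by 2.4 kcal/mol. As for the remaining level, going from B3LYP-D3(BJ)/def2-SVP to M06-2X/def2-TZVP//B3LYP-D3(BJ)/def2-SVP, in electronic energy in the gas phase, raises the barrier, counted from the separated molecules, by 7.3 kcal/mol.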